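`C[C@H:1](Cl)[C:3](=O)[N:8]=[N+:9]=[N-:6]`

The carbon next to the carbonyl group, C1, carries a methyl group, a chlorine atom and one hydrogen, and its fourth bond runs to the carbonyl carbon C3. C3 in turn holds the carbonyl oxygen and the azide chain, whose three nitrogens run N8, N9, N6, with N8 joined to C3. As drawn, N9 carries the formal plus charge and N6 the formal minus charge. The reaction as drawn is `C[C@H:1](Cl)[C:3](=O)[N:8]=[N+:9]=[N-:6]>>C[C@H:1](Cl)[N:8]=[C:3]=O.[N:9]#[N:6]`. As drawn, from left to right, this step is a Curtius rearrangement.

One molecule, an acyl azide, goes in and two molecules come out. Two bonds break: C1-C3, which ties the substituted carbon to the carbonyl carbon, and N8-N9, which ties the inner nitrogen of the azide to the rest of the chain. One bond forms, C1-N8, so the carbon bearing the methyl group and the chlorine leaves C3 and ends up on nitrogen. C1 keeps its methyl group, its chlorine and its hydrogen and stays a stereocentre; the drawing gives it the same arrangement on both sides, with N8 in the place that C3 held. C3-N8 rises to a double bond, which leaves C3 between two double bonds, to N8 and to its oxygen, in the isocyanate `C[C@H:1](Cl)[N:8]=[C:3]=O`, where N8 also bears C1. N9-N6 rises to a triple bond, and these two atoms leave as dinitrogen, `N#N`.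

Electronic energies in the gas phase, barriers from the reactant at its lowest located minimum; both levels on geometries from B3LYP-D3(BJ)/def2-SVP. -5.8 kcal/mol: by so much this step's barrier moves from B3LYP-D3(BJ)/def2-SVP, 36.2 kcal/mol, to B3LYP-D3(BJ)/def2-TZVP, 30.4 kcal/mol. Its class, 203 steps computed alike, has a median of -5.7 kcal/mol for that change, with eight of ten from -6.8 kcal/mol to -5.2 kcal/mol: this step lies inside that span. The barrier at B3LYP-D3(BJ)/def2-SVP with the class's median added came within 1.1 kcal/mol of the barrier at B3LYP-D3(BJ)/def2-TZVP in eight of ten or more of these steps: allow for as much on a next step of the class. For this step the sum is 30.5 kcal/mol and the barrier at B3LYP-D3(BJ)/def2-TZVP 30.4 kcal/mol: 0.1 kcal/mol apart, within the allowance.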